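Let us start with what we can read off the board. On the left we draw `CC[C:5]#[N+:6][O-:4]`. C5 carries an ethyl group and is joined through N6 to the terminal oxygen O4, with a formal plus on N6 and a formal minus on O4. Beside it we draw `CS(=O)(=O)[C:3](C)=[CH2:9]`. C3 carries a methyl group and a methylsulfonyl group, and its partner in the double bond, C9, is a bare methylene.

The two molecules can meet in two ways, and we name each way by the new neighbour of the substituted carbon C3. On the substituted carbon at carbon path, C5 bonds to C3 and O4 bonds to C9: `CC[C:5]#[N+:6][O-:4].CS(=O)(=O)[C:3](C)=[CH2:9]>>CC[C:5]1=[N:6][O:4][CH2:9][C@:3]1(C)S(C)(=O)=O`. On the substituted carbon at oxygen path, C5 bonds to C9 and O4 bonds to C3: `CC[C:5]#[N+:6][O-:4].CS(=O)(=O)[C:3](C)=[CH2:9]>>CC[C:5]1=[N:6][O:4][C@@:3](C)(S(C)(=O)=O)[CH2:9]1`. Two bonds form on each path. Each product is drawn with a ring of five atoms, and the C3-C9 double bond drops to a single bond. C5-N6 is drawn triple on the left and double on the right.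

What would one look for before any calculation? The forecaster expected that the substituted carbon at oxygen path would have the lower barrier. The forecaster reasoned that the carbon-carbon bond would be the shorter, more developed of the two forming bonds. The forecaster thought that the methyl and sulfonyl groups on C3 would hinder a bond to C5. The forecaster reasoned that O4 would be a gentler neighbour for C3, with its bond forming later and at a longer distance. The forecaster argued that the sulfonyl group would draw C5 toward the methylene C9, and, mistakenly, that C3 would carry partial positive character well; the sulfonyl group in fact destabilises positive charge on C3 and makes C9 the electrophilic end of the double bond.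

Now the barriers. The setting, unless another is named: electronic energy, ωB97M-V/def2-TZVP//B3LYP-D3(BJ)/def2-SVP, the gas phase, with a barrier measured from the separated molecules. The blind forecast that the substituted carbon at oxygen path would have the lower barrier does not hold: the barrier in electronic energy above the separated molecules at ωB97M-V/def2-TZVP//B3LYP-D3(BJ)/def2-SVP in the gas phase on the substituted carbon at carbon path, 9.7 kcal/mol, and that on the substituted carbon at oxygen path, 10.1 kcal/mol, are about the same.

Let us walk up to the two saddle points and look at the atoms there. At both transition states the reacting atoms form a ring of five atoms. For what comes next, charges are IAO charges and bond orders are Wiberg bond orders in the IAO basis, at B3LYP-D3(BJ)/def2-SVP. The optimised structure has 2.25 Å for C5-C3 and 2.11 Å for O4-C9 at the transition state of the substituted carbon at carbon path. The guess that the carbon-carbon bond would be the shorter of the two does not hold on this path. At the transition state of the substituted carbon at carbon path, O4-C9 and C5-C3 are about equally far along. On the other route the optimised structure has 2.15 Å for C5-C9 and 2.38 Å for O4-C3 at the transition state of the substituted carbon at oxygen path. Where do these saddle points stand along the reaction coordinate? The transition state is early in both paths.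

We can now write the two barriers next to each other. The barrier in electronic energy above the separated molecules at ωB97M-V/def2-TZVP//B3LYP-D3(BJ)/def2-SVP in the gas phase of the substituted carbon at oxygen path and that of the substituted carbon at carbon path lie 0.4 kcal/mol apart, which counts as about the same. The substituted carbon at carbon path and the substituted carbon at oxygen path lie too close to name a winner.

What can we still compare at the two saddle points? Let us take the charges, one atom at a time. The charge on C5 at the transition state of the substituted carbon at carbon path, 0.05 e, and that at the transition state of the substituted carbon at oxygen path, 0.06 e, are about the same. At the terminal oxygen, the charge on O4 at the transition state of the substituted carbon at oxygen path, -0.35 e, is more negative than that at the transition state of the substituted carbon at carbon path, -0.30 e. The two atoms of the former double bond come next, and the methylene and the substituted carbon are paired differently on each route. The calculation has -0.25 e on C3 at the transition state of the substituted carbon at carbon path and -0.23 e on C9. The other route has -0.29 e on C9 at the transition state of the substituted carbon at oxygen path and -0.17 e on C3.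

Beyond the saddle points we draw the two products, `CCC1=NOC[C@]1(C)S(C)(=O)=O` and `CCC1=NO[C@@](C)(S(C)(=O)=O)C1`. The reaction energy in electronic energy between the separate, relaxed molecules of the two sides at ωB97M-V/def2-TZVP//B3LYP-D3(BJ)/def2-SVP in the gas phase on the substituted carbon at carbon path, -49.9 kcal/mol, is higher than that on the substituted carbon at oxygen path, -52.6 kcal/mol.

One more comparison of the two routes belongs on the board. The barrier in electronic energy above the separated molecules at B3LYP-D3(BJ)/def2-SVP in the gas phase on the substituted carbon at carbon path, 2.4 kcal/mol, is lower than that on the substituted carbon at oxygen path, 4.2 kcal/mol.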